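`C[C:4](C)=[CH:5][C:3](O)=[C:8](N)N`

Take the open chain and read along it, group by group. C4 carries two methyl groups and is joined by a double bond to C5, which bears a single hydrogen. C5 is joined by a single bond to C3, and C3 bears a hydroxy group. C3 is joined by a double bond to C8, and C8 carries two amino groups. So you have a chain of four carbons, C4, C5, C3 and C8, with two double bonds, and C5 is the one carbon of the four that bears only a hydrogen. Here is the reaction as drawn: `C[C:4](C)=[CH:5][C:3](O)=[C:8](N)N>>C[C:4]1(C)[CH:5]=[C:3](O)[C:8]1(N)N`.

What has to change? C8-C4 forms, so the two ends of the chain join. C3-C8 drops to a single bond, C4-C5 drops to a single bond, and C3-C5 rises to a double bond. The open chain has no ring at all, and the drawn product has one ring of four carbons. No hydrogen moves and no group leaves: both drawings hold the same groups on the same carbons.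

What can you say from these drawings alone? The forecaster pictured a concerted pericyclic closure with one transition state and no intermediate, so the path should run in one stage. The forecaster reasoned that the closure should be uphill in electronic energy, since the product would give up the extended conjugation of the open chain. It expected that an uphill concerted closure would place the transition state late. The forecaster reasoned that building a four-membered ring should be costly. It expected that the amino and hydroxy groups would relieve part of that cost, and that the two methyl groups on C4 would relieve a further part. The forecaster judged that this balance would fix the barrier, and it guessed one figure for it.

Now turn to the path itself. What follows is electronic energy at B3LYP-D3(BJ)/def2-SVP in the gas phase wherever nothing else is named, with each barrier counted from the minimum at the reactant end of the path. Also, the bond orders are of Wiberg's kind, in the IAO basis.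

Which atoms should you watch? Watch the pair that must join, C8 and C4. At 1% of the stretch of the path in which the bonds change the electronic energy at B3LYP-D3(BJ)/def2-SVP in the gas phase is 27.4 kcal/mol above the minimum at the reactant end of the path, with C8-C4 at 2.67 Å (bond order 0.10).

Where does the top of the path lie? The transition state lies at 49% of the stretch of the path in which the bonds change. And how high is it? The climb comes out as a barrier of 41.0 kcal/mol in electronic energy above the minimum at the reactant end of the path at B3LYP-D3(BJ)/def2-SVP in the gas phase. Beside it stands a barrier of 43.0 kcal/mol in electronic energy above the minimum at the reactant end of the path at ωB97M-V/def2-TZVP//B3LYP-D3(BJ)/def2-SVP in the gas phase. As for the height, the blind forecast of 36.0 kcal/mol for the barrier in electronic energy above the minimum at the reactant end of the path at B3LYP-D3(BJ)/def2-SVP in the gas phase was 5.0 kcal/mol too low. Turning to the saddle point's place on the path, the blind forecast that the transition state would be late does not hold: judged by how far the bond changes have come, the transition state is central.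

What is there to see past the saddle point? Look once more at the same pair of carbons. At 98% of the stretch of the path in which the bonds change the electronic energy at B3LYP-D3(BJ)/def2-SVP in the gas phase is 22.1 kcal/mol above the minimum at the reactant end of the path, with C8-C4 at 1.71 Å (bond order 0.83).

The point at 98% of that stretch is not the path's end: its energy stands 9.9 kcal/mol above the minimum at the product end of the path. The closure comes with a reaction energy of 12.2 kcal/mol in electronic energy between the minima at the two ends of the path at B3LYP-D3(BJ)/def2-SVP in the gas phase.

And how many stages does the path have? The blind forecast that the path would run in one stage holds: the path has a single stage.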